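`FC(F)(F)[C:3]#[N+:2][O-:5].COc1ccc([N:9]=[C:7]=O)cc1`

I begin with the ring: five atoms, C3, N2, O5, C7 and N9, joined up in the drawn reaction `FC(F)(F)[C:3]#[N+:2][O-:5].COc1ccc([N:9]=[C:7]=O)cc1>>COc1ccc(-[n:9]2[c:3](C(F)(F)F)[n:2][o:5][c:7]2=O)cc1`. The step drawn here, read from left to right, is a 1,3-dipolar cycloaddition of a nitrile oxide to an isocyanate. Partner A is `[O-:5][N+:2]#[C:3]C(F)(F)F`, which bears N2, C3 and O5, and partner B is `COc1ccc([N:9]=[C:7]=O)cc1`, which bears C7 and N9.

Now I read the drawing. Two bonds form: C3-N9 and O5-C7. In partner A, C3 and N2 share a triple bond, N2 bears the formal positive charge and O5 the formal negative one. C3 also carries the trifluoromethyl group. In partner B, N9 and C7 share a double bond, and N9 bears a para-methoxyphenyl ring. C7 keeps its own oxygen, which ends as the ring carbonyl. N9-C7 drops to a single bond, and C3-N2 drops to a double bond. That much I can settle from the structures.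

What stays open? How long are the new contacts at the saddle point? How far has each one come? Does the path stop anywhere on the way?

I take the distances now. The optimised saddle point has lengths of 2.05 Å for C3-N9 and 2.28 Å for O5-C7 at the transition state. Next I need bond orders, and I fix their meaning: by bond order is meant the Wiberg bond order in the IAO basis, by charge the IAO charge, at B3LYP-D3(BJ)/def2-SVP. At this point, the bond order of C3-N9 at the transition state, 0.32, is larger than that of O5-C7, 0.18. I put the progress beside that: C3-N9 has covered 28% of the way to its product bond order at the transition state, and O5-C7 has covered 18% of the way to its product bond order. The transition state is early. The path runs in one stage.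

Which partner gives electrons? Partner B has given up 0.09 e of charge at the transition state, and partner A has taken up 0.09 e of charge at the transition state. I check the frontier orbitals as well. The gap from the HOMO of partner B to the LUMO of partner A at B3LYP-D3(BJ)/def2-SVP, 5.0 eV, is smaller than the gap from the HOMO of partner A to the LUMO of partner B at B3LYP-D3(BJ)/def2-SVP, 7.7 eV.

Energies come next, and I settle their convention: unless the sentence names something else, read every energy as electronic energy at ωB97M-V/def2-TZVP on geometries from B3LYP-D3(BJ)/def2-SVP in the gas phase and every barrier as measured from the separated molecules. What does it cost to bend each partner into shape? The electronic distortion energy of partner B at B3LYP-D3(BJ)/def2-SVP in the gas phase, 11.2 kcal/mol, is smaller than that of partner A, 26.3 kcal/mol. I bring in the attraction between the bent partners. The 26.3 kcal/mol of electronic energy to distort partner A, the 11.2 kcal/mol of electronic energy to distort partner B and the electronic interaction energy of -17.7 kcal/mol between them add up to the barrier of 19.8 kcal/mol in electronic energy above the separated molecules at B3LYP-D3(BJ)/def2-SVP in the gas phase.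

How high is the step itself? I take a barrier of 22.4 kcal/mol above the separated molecules, in electronic energy at ωB97M-V/def2-TZVP//B3LYP-D3(BJ)/def2-SVP in the gas phase.

Where does it end? The step closes with a reaction energy of -58.2 kcal/mol between the separate, relaxed molecules of the two sides, in electronic energy at ωB97M-V/def2-TZVP//B3LYP-D3(BJ)/def2-SVP in the gas phase.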